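`O[c:6]1[nH]cn[cH:9]1`

I begin with what both reactions share. A five-membered ring holds two nitrogens, and C6 and C9 are neighbouring ring carbons. In the reactant H9 sits on C9. In the product the former H9 sits on C6, and C9 carries a formal negative charge beside a positively charged nitrogen. C9-H9 breaks. C6-H9 forms. At the saddle point H9, C6 and C9 make a ring of three atoms.

Now the one change. In the hydroxy member, `O[c:6]1[nH]cn[cH:9]1>>O[C@@H:6]1NC=[N+]=[C-:9]1`, C6 bears a hydroxy group. In the hydrogen member, `c1n[cH:9][cH:6][nH]1>>C1=[N+]=[C-:9][CH2:6]N1`, C6 bears a hydrogen. The varied group stands on the atom that gains the bond to H9, and next to the atom that gives H9 up.

I write down my questions. What does the group do to the barrier? How long is each bond to H9 at the saddle point? How evenly do the two bonds change? Where does each step finish in energy?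

I need a convention before any energy: barriers are counted from the reactant as the data set optimised it; unless something else is named they are given in electronic energy, in the gas phase, at ωB97X-D3/def2-TZVP. The energies at ωB97X-D3/def2-TZVP are those of the data set of Grambow, Pattanaik and Green; the set checked for each saddle point that the motion of the imaginary mode fits the bonds that change and reports no path followed down from any of them; bond orders, charges and any energy named at B3LYP-D3(BJ)/def2-SVP are ours, on the data set's geometries. On the barriers I commit to this: from the hydrogen member to the hydroxy member the barrier in electronic energy at ωB97X-D3/def2-TZVP in the gas phase (above the reactant as the data set optimised it) goes down by 1.9 kcal/mol, from 80.1 kcal/mol to 78.2 kcal/mol.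

Next, the transition states. The group stands on C6. I take C6-H9 to begin with. The hydroxy member shows a C6-H9 distance of 1.21 Å at the transition state of the hydroxy member. The hydrogen member shows a C6-H9 distance of 1.24 Å at the transition state of the hydrogen member. I note both and go on.

Then C9-H9, the bond on the neighbouring carbon. Side by side, C9-H9 at the transition state of the hydrogen member, 1.39 Å, is shorter than that bond at the transition state of the hydroxy member, 1.50 Å.

How far have the bonds changed? One definition is needed here: by bond order is meant the Wiberg bond order in the IAO basis, at B3LYP-D3(BJ)/def2-SVP on the data set's geometries. Within the hydroxy member, C9-H9 and C6-H9 are about equally far along at the transition state of the hydroxy member. Between the members, the mean share of their change in bond order that the two forming and breaking bonds have made at the transition state of the hydrogen member, 60%, is smaller than that at the transition state of the hydroxy member, 69%. As for position, the transition state is late in both members.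

How evenly do the bonds change? The computed answer: the synchronicity at the transition state of the hydrogen member, 0.96, and that at the transition state of the hydroxy member, 0.97, are about the same.

Where does each step finish? The hydroxy member has a reaction energy for the hydroxy member of 70.2 kcal/mol in electronic energy at ωB97X-D3/def2-TZVP in the gas phase (between the two sides as the data set optimised them). The hydrogen member has a reaction energy for the hydrogen member of 69.2 kcal/mol in electronic energy at ωB97X-D3/def2-TZVP in the gas phase (between the two sides as the data set optimised them).

One question is left. Does the C9-H9 distance go along with the barrier in this pair?

In this pair the lower barrier in electronic energy at ωB97X-D3/def2-TZVP in the gas phase goes with the longer C9-H9 distance at the transition state.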